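Let us put the two molecules on the board: the diene `Br[c:3]1[cH:7][cH:11]o[cH:9]1` and the dienophile `O=C1C=CC(=O)[CH:8]=[C:5]1Br`, which we also write as `O=C1C=C(Br)C(=O)[CH:10]=[CH:6]1` to label its other double bond. On the diene, bromine sits on C3. C9 is bonded to C3 and to the ring oxygen, and C11 is bonded to C7 and to the ring oxygen. On the dienophile, bromine sits on C5, and its partner across the double bond, C8, carries a hydrogen. C6 and C10 each carry a hydrogen. Each of these four carbons stands next to a carbonyl group.

Path 5 as drawn is `Br[c:3]1[cH:7][cH:11]o[cH:9]1.O=C1C=CC(=O)[CH:8]=[C:5]1Br>>O=C1C=CC(=O)[C@H:8]2[C@@H:9]3O[C@@H:11]([CH:7]=[C:3]3Br)[C@@:5]12Br`. Two bonds form in every path, one from C11 and one from C9. On C5-C8 we can pair C11-C5 with C9-C8, on path 5 (endo) and path 6 (exo), or C11-C8 with C9-C5, on path 7 (endo) and path 8 (exo). On C6-C10 we can pair C11-C10 with C9-C6, on path 3 (endo) and path 4 (exo), or C11-C6 with C9-C10, on path 1 (endo) and path 2 (exo). Throughout, C7-C3 rises to a double bond, C11-C7 and C3-C9 drop to single bonds, and the dienophile's attacked double bond drops to a single bond.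

What would one expect from these structures alone? The forecaster reasoned that the lone pairs of bromine would leave C5-C8 less electron-poor, and that a new bond at C5 would build a quaternary centre. The forecaster expected that the four paths on C6-C10 would all lie below the four on C5-C8. The forecaster reasoned that C9 would be the more nucleophilic end of the diene and that C6 would be the more electrophilic end of its double bond. Pairing C9 with C6 should then put path 3 and path 4 below path 1 and path 2. The forecaster argued that joining C9 to C8 should keep that new bond off the bromine-bearing carbon, so path 5 and path 6 should lie below path 7 and path 8. The forecaster expected each endo path to lie below its exo partner.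

Unless something else is named, barriers are counted from the separated molecules and given in electronic energy, in the gas phase, at ωB97M-V/def2-TZVP//B3LYP-D3(BJ)/def2-SVP. For the eight barriers, the blind forecast that the barriers would rise in the order path 3, path 4, path 1, path 2, path 5, path 6, path 7 and path 8 does not hold: in rising order of the barrier in electronic energy above the separated molecules at ωB97M-V/def2-TZVP//B3LYP-D3(BJ)/def2-SVP in the gas phase: path 3, 12.6 kcal/mol, and path 1, 12.8 kcal/mol, about the same; path 2, 14.1 kcal/mol, and path 4, 14.2 kcal/mol, about the same; path 7, 15.4 kcal/mol, and path 5, 15.5 kcal/mol, and path 6, 16.4 kcal/mol, about the same; path 8, 17.8 kcal/mol.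

Let us look at path 3 beside path 1. The barrier in electronic energy above the separated molecules at ωB97M-V/def2-TZVP//B3LYP-D3(BJ)/def2-SVP in the gas phase of path 1 and that of path 3 lie 0.2 kcal/mol apart, which counts as about the same. Path 3 and path 1 lie too close to name a winner. Across the series we have a range of 5.2 kcal/mol between the lowest and the highest value of the barrier in electronic energy above the separated molecules at ωB97M-V/def2-TZVP//B3LYP-D3(BJ)/def2-SVP in the gas phase in the series.

How do the bonds stand at the saddle points? By bond order is meant the Wiberg bond order in the IAO basis, by charge the IAO charge, at B3LYP-D3(BJ)/def2-SVP. The transition state is central in all eight paths.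

We go through the pairs on C6-C10 now. C11-C10 stands at 47% of its change in bond order at the transition state of path 3, and C9-C6 stands at 51% of its change in bond order. C9-C6 and C11-C10 are about equally far along at the transition state of path 3. Path 1 comes next on the board. C11-C6 stands at 50% of its change in bond order at the transition state of path 1, and C9-C10 stands at 48% of its change in bond order. At the transition state of path 1, C11-C6 and C9-C10 are about equally far along. Its exo partner makes the same two bonds: C9-C10 and C11-C6 are about equally far along at the transition state of path 2.

Now we move to C5-C8, starting with the exo paths. C11-C5 stands at 30% of its change in bond order at the transition state of path 6, and C9-C8 stands at 63% of its change in bond order. At the transition state of path 6, C9-C8 is further along than C11-C5. The other orientation gets the same treatment. C11-C8 stands at 61% of its change in bond order at the transition state of path 8, and C9-C5 stands at 32% of its change in bond order. At the transition state of path 8, C11-C8 is further along than C9-C5. For the endo partners we note that C11-C5 stands at 40% of its change in bond order at the transition state of path 5, and that C9-C8 stands at 55% of its change in bond order. We also note that C11-C8 stands at 55% of its change in bond order at the transition state of path 7, and that C9-C5 stands at 41% of its change in bond order.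

What about the dienophile's two reacting carbons? On path 3 they carry -0.20 e on C10 at the transition state of path 3 and -0.19 e on C6. On the bromine-bearing bond we read -0.14 e on C5 at the transition state of path 5 and -0.19 e on C8.

Two numbers remain for the board. We write up a 9.8 kcal/mol barrier in electronic energy above the separated molecules at B3LYP-D3(BJ)/def2-SVP in the gas phase on path 3. Beside it goes a 9.9 kcal/mol barrier in electronic energy above the separated molecules at B3LYP-D3(BJ)/def2-SVP in the gas phase on path 1.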